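Let us start with what the forecaster could see, and you see the same thing now: the structures, the bonds that change, the level, the medium and the question. It had no energy, no length and no bond order from the calculation. The reactant is `[CH2:5]=[CH:7]C(=[OH+])/[CH:6]=[CH:8]/C(C)(C)C` and the product is `CC(C)(C)[C@@H:8]1[CH:6]=C(O)[CH+:7][CH2:5]1`. The product is drawn with a five-membered ring. In the reactant, C5 is the unsubstituted end of the vinyl arm, and C8 carries the tert-butyl group. The new bond C5-C8 forms between these two ends. C5-C7, C6-C8 and the protonated C=O each drop to a single bond, and the bond from C6 to the carbonyl carbon rises to a double bond. The formal positive charge stands on the protonated oxygen in the reactant and on C7 in the product.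

What would you conclude from that? The forecaster pictured an electrocyclic closure of a cation. It reasoned that the protonated carbonyl would make the system strongly electrophilic. It judged that the closure should be easy. The forecaster thought the tert-butyl group on C8 would make it slightly harder. And where would the transition state lie? The forecaster expected it midway along the closure. It reasoned that the termini would overlap by then, while the new sigma bond would still be far from formed. The forecaster reasoned that the C5-C8 separation should lie between that of the open cation and that of the finished bond.

Now turn to the calculation. Energies are given in electronic energy at ωB97M-V/def2-TZVP//B3LYP-D3(BJ)/def2-SVP in the gas phase, unless something else is named, and a barrier is counted from the reactant at its lowest located minimum. How high is the barrier? The calculation gives a barrier of 20.6 kcal/mol in electronic energy above the reactant at its lowest located minimum at ωB97M-V/def2-TZVP//B3LYP-D3(BJ)/def2-SVP in the gas phase. The blind forecast of 13.0 kcal/mol for the barrier in electronic energy above the reactant at its lowest located minimum at ωB97M-V/def2-TZVP//B3LYP-D3(BJ)/def2-SVP in the gas phase lies 7.6 kcal/mol under the calculated value. The step as a whole comes with a 3.6 kcal/mol reaction energy in electronic energy between the separate, relaxed molecules of the two sides at ωB97M-V/def2-TZVP//B3LYP-D3(BJ)/def2-SVP in the gas phase.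

What about the distance between the two ends? The optimised structures have C5-C8 measuring 1.54 Å at the product end of the path and C5-C8 measuring 2.03 Å at the transition state. The forecast of 2.15 Å for C5-C8 is 0.12 Å longer than the calculated value and counts as a hit.

Next, you can look at the electrons. Charges are IAO charges and bond orders are Wiberg bond orders in the IAO basis, at B3LYP-D3(BJ)/def2-SVP. At one terminus you find C5 with a charge of -0.16 e at the reactant end of the path and C5 with a charge of -0.20 e at the transition state. At the other stands C8 with a charge of 0.04 e at the reactant end of the path and C8 with a charge of -0.02 e at the transition state. How far have the bonds come? Three of the changing bonds show C5-C8 with a bond order of 0.47, C5-C7 with a bond order of 1.42 and C6-C8 with a bond order of 1.34. C5-C8 has covered 46% of the way to its product bond order. How many stages does the path have? Along the path the bonds change in one stage. On the look of the saddle point, the blind forecast that the transition state would be central holds: this is a central transition state.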